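`COC[C@H:3](C)[CH2:7][O:6][C:1](C)=[O:9]`

At the transition state the reacting atoms form a ring of six: H3, C3, C7, O6, C1 and O9. Each of them except the hydrogen carries its label in the step as drawn, `COC[C@H:3](C)[CH2:7][O:6][C:1](C)=[O:9]>>COC[C:3](C)=[CH2:7].C[C:1](=[O:6])[OH:9]`.

The step drawn here, read from left to right, is an ester pyrolysis (syn elimination of an acid from a carboxylic or carbonic ester).

What stands on each side? The left side holds one molecule, an acetate ester of a primary alcohol whose carbon chain also carries a methyl ether. The right side holds two molecules: acetic acid, and a methyl ether that ends in an alkene with a terminal methylene group.

Which bonds are gone on the right side? H3-C3 breaks, which takes the hydrogen off the carbon chain. C7-O6 breaks as well, and that cuts the link between the chain and the ester group.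

Which bonds are new? H3-O9 forms, and the carbonyl oxygen of the ester becomes the hydroxyl oxygen of the acid. C3-C7 rises to a double bond, the alkene of the product. O6-C1 rises to a double bond, and C1-O9 drops to a single bond, so the two oxygens of the ester group trade places as carbonyl and single-bonded oxygen.

What sits at the reacting atoms? A methyl group, the methoxymethyl group and H3 sit on C3, a stereocentre as drawn on the left and an alkene carbon on the right. C7 is a methylene carbon on both sides. C1 bears the methyl group of the acetyl unit.

Throughout this class one molecule becomes two; everything here is at B3LYP-D3(BJ)/def2-SVP in the gas phase, the geometries and harmonic frequencies too; both reaction energies are taken between the separate, relaxed molecules of the two sides, the reactant side's energy being taken off the product side's; free energies are for ideal gases at 298.15 K, each species at 1 atm. For this step the calculation gives a reaction energy of 19.9 kcal/mol in electronic energy and of 3.5 kcal/mol in free energy: its correction is -16.4 kcal/mol. -13.7 kcal/mol is the entropy term by itself: splitting one molecule into two trades vibration for translation and rotation; beside the entropy term stands -2.7 kcal/mol of zero-point energy and thermal enthalpy. Taking every class together, over 8,144 computed steps in which one molecule becomes two, none larger than 24 non-hydrogen atoms, -15.1 kcal/mol is the median correction, and from -17.1 kcal/mol to -13.3 kcal/mol lie four in five; where no class is known, take 15.1 kcal/mol off the electronic reaction energy and keep a margin of 2.0 kcal/mol. The margin is too narrow for some kinds of splitting, though, which take off about 18 kcal/mol. Narrowed to this class (226 counted steps) the median correction is -14.9 kcal/mol and four in five fall between -15.9 kcal/mol and -14.0 kcal/mol; this step's own correction lies under that range. With the class known, take 14.9 kcal/mol off a further step's electronic reaction energy to get the one in free energy, with a margin of 1.0 kcal/mol (how far that range reaches from its median); neither margin says how accurate a reaction energy is at this level: each measures the spread of the correction. For this step the count of molecules alone leads to 4.8 kcal/mol, the calculation to 3.5 kcal/mol: a gap of 1.3 kcal/mol, inside the count's margin of 2.0 kcal/mol. With the class known, 19.9 kcal/mol less 14.9 kcal/mol comes to 5.0 kcal/mol, which leaves 1.5 kcal/mol to the computed 3.5 kcal/mol, outside the class's margin of 1.0 kcal/mol; here the coarser rule comes nearer.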